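Start with the groups, read straight off the drawing: `C[C@@H]1[C@@H](C(F)(F)F)[C@H:2]2[CH:6]=[N:3][C@:8]1(C)[N:4]=[N:9]2>>C[C@@H]1[C@@H](C(F)(F)F)[CH:2]=[CH:6][N:3]=[C:8]1C.[N:9]#[N:4]`. C8 carries a methyl group and no hydrogen; its other neighbours are N3, N4 and a ring carbon that bears a second methyl group and a hydrogen. C2 carries a hydrogen; its other neighbours are C6, N9 and a ring carbon that bears the trifluoromethyl group and a hydrogen. So the trifluoromethyl group stands on the carbon next to C2, the ring methyl group stands on the carbon next to C8, and those two substituted carbons are bonded to each other. C6 bears one hydrogen. N3, N4 and N9 bear none.

C2 and C8 are the two bridgeheads, and three links of two atoms each run between them: N9 and N4 joined by a double bond, C6 and N3 joined by a double bond, and the saturated pair of carbons.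

Now the right-hand side. The nitrogen pair has left as dinitrogen, `[N:9]#[N:4]`, and the rest of the molecule is `C[C:8]1=[N:3][CH:6]=[CH:2][C@H](C(F)(F)F)[C@H]1C`. To get there, C8-N4 and N9-C2 must break. Every bond on the right joins atoms that were already bonded on the left, so the work lies in losing two bonds and redistributing the others. On the left, the skeleton's double bond lies between C6 and N3. On the right, C6 is doubly bonded to C2, and N3 is doubly bonded to C8. C2 and C8 each go from four neighbours to three. What remains is one ring through C2, C6, N3, C8 and the two substituted carbons, and those two carbons keep their groups and hydrogens throughout.

Left to settle: how high is the barrier for this step?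

No structure was relaxed in a solvent: each number there rests on single points at the gas-phase geometries and is set against the gas phase; energies are electronic, at B3LYP-D3(BJ)/def2-SVP, the barrier counted from the minimum at the reactant end of the path; 0.5 kcal/mol or less counts as about the same. The calculation gives this step a barrier of 6.8 kcal/mol in the gas phase. In acetonitrile the conductor-like model raises the barrier by 1.6 kcal/mol and SMD raises it by 2.0 kcal/mol. In toluene the conductor-like model raises the barrier by 0.9 kcal/mol and SMD raises it by 0.9 kcal/mol. Of the two solvents in the conductor-like model, acetonitrile gives the higher barrier, by 0.7 kcal/mol. Charges are IAO charges. The labelled atoms are C2, C6, N3, C8, N4 and N9 as drawn: C8-N4 and N9-C2 break, C8-N3 rises to a double bond, C2-C6 rises to a double bond, C6-N3 drops to a single bond and N4-N9 rises to a triple bond. Signs aside, the labelled atoms bear about as much charge at the transition state as at the reactant end of the path. Take 100 steps computed alike whose labelled atoms bear about as much charge, signs aside, at the transition state: acetonitrile in the conductor-like model lowers the barrier in 51 of them, leaves it about the same in 33 and raises it in 16; this step is among the 16 with the higher barrier; in SMD acetonitrile raises this step's barrier.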